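`C[CH:6]([C:2]#[C:3]N)[C:1](=O)[OH:9]`

The bonds that change lie in a ring of six reacting atoms at the saddle point: C6, C2, C3, H9, O9 and C1. In the reactant `C[CH:6]([C:2]#[C:3]N)[C:1](=O)[OH:9]` the carbon C6 carries a methyl group, the carboxylic acid group through C1, and the alkyne C2-C3, whose outer end C3 bears the amino group. The hydroxyl hydrogen H9 sits on O9. To reach the products, `C[CH:6]=[C:2]=[CH:3]N` and `O=[C:1]=[O:9]`, the following must happen. O9-H9 breaks and C3-H9 forms, which moves the hydrogen from the acid to the alkyne terminus. C6-C1 breaks, which releases carbon dioxide. C1-O9 rises to a double bond, C6-C2 rises to a double bond, and the triple bond C2-C3 drops to a double bond, leaving an allene with the amino group on one end and the methyl group on the other.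

The saddle point and the minima on both sides of it were optimised at B3LYP-D3(BJ)/def2-SVP in the gas phase; the two further levels considered are single points on those geometries. Two questions are open. By how much does the barrier move when the level is changed? And which way does each change go?

As to convention, what follows is electronic energy at B3LYP-D3(BJ)/def2-SVP in the gas phase wherever nothing else is named, with each barrier counted from the minimum at the reactant end of the path.

The shifts are taken before the absolute values. With the same basis set, going from B3LYP-D3(BJ)/def2-SVP to B3LYP/def2-SVP//B3LYP-D3(BJ)/def2-SVP, in electronic energy in the gas phase, moves the barrier, counted from the minimum at the reactant end of the path, by 0.6 kcal/mol, which counts as about the same. For the third level, going from B3LYP-D3(BJ)/def2-SVP to M06-2X/def2-TZVP//B3LYP-D3(BJ)/def2-SVP, in electronic energy in the gas phase, raises the barrier, counted from the minimum at the reactant end of the path, by 7.6 kcal/mol.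

The barriers themselves come next, in the same order of levels. The geometry's own level yields a barrier in electronic energy above the minimum at the reactant end of the path at B3LYP-D3(BJ)/def2-SVP in the gas phase that comes to 34.1 kcal/mol. The first single point has a barrier in electronic energy above the minimum at the reactant end of the path at B3LYP/def2-SVP//B3LYP-D3(BJ)/def2-SVP in the gas phase that comes to 34.7 kcal/mol. The second single point has a barrier in electronic energy above the minimum at the reactant end of the path at M06-2X/def2-TZVP//B3LYP-D3(BJ)/def2-SVP in the gas phase that comes to 41.7 kcal/mol.

What remains is the energy of the step from one end of the path to the other. The calculation finds a reaction energy in electronic energy between the minima at the two ends of the path at B3LYP-D3(BJ)/def2-SVP in the gas phase that comes to -14.2 kcal/mol. Beside it stands a reaction energy in electronic energy between the minima at the two ends of the path at B3LYP/def2-SVP//B3LYP-D3(BJ)/def2-SVP in the gas phase that comes to -15.3 kcal/mol. The third value is a reaction energy in electronic energy between the minima at the two ends of the path at M06-2X/def2-TZVP//B3LYP-D3(BJ)/def2-SVP in the gas phase that comes to -10.3 kcal/mol.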